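`[F:8][C:7][Cl:6].C[SiH:1](C)c1cccc(C(F)(F)F)c1`

I start with what is drawn. One partner has three atoms: C7 carries F8 and Cl6 and nothing else. The other partner is a hydrosilane. Si1 carries two methyl groups, an aryl ring and H1. The aryl ring has six carbon atoms. It bears a trifluoromethyl group, meta to the carbon that holds the silicon.

I write the step out: `[F:8][C:7][Cl:6].C[SiH:1](C)c1cccc(C(F)(F)F)c1>>C[Si:1](C)(c1cccc(C(F)(F)F)c1)[C@H:7]([F:8])[Cl:6]`

As drawn, from left to right, this step is an insertion of a singlet carbene into the Si-H bond of a hydrosilane.

On the right, C7 holds four atoms: F8, Cl6, Si1 and the former H1. Two bonds form: C7-Si1 and C7-H1. One bond breaks: Si1-H1. H1 moves from Si1 to C7. At Si1 I count four neighbours on both sides: the two methyl groups and the ring carbon stay, and C7 takes the place of H1. C7 keeps F8 and Cl6. So the drawn changes sit on C7, Si1 and H1.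

Before I follow the path, I fix my terms. Energies need a convention: the level is B3LYP-D3(BJ)/def2-SVP in the gas phase, the energies are given in electronic energy and a barrier is counted from the complex of the two partners, unless something else is named. By bond order is meant the Wiberg bond order in the IAO basis.

Three things are open for me: where the transition state lies, how high it stands, and how far the bond changes have come there.

Now I walk from the reactant end. I watch C7, with its distance to Si1 and to the former H1, and I watch Si1-H1. 49% into the stretch of the path in which the bonds change, the electronic energy at B3LYP-D3(BJ)/def2-SVP in the gas phase stands at 4.9 kcal/mol above the complex of the two partners; C7-Si1 is 2.51 Å long (bond order 0.21), C7-H1 is 1.89 Å long (0.20), Si1-H1 is 1.52 Å long (0.72).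

Where does the transition state lie? The transition state lies at 65% of the stretch of the path in which the bonds change. How high does it stand? The calculation gives a barrier that comes to 5.8 kcal/mol in electronic energy above the complex of the two partners at B3LYP-D3(BJ)/def2-SVP in the gas phase. Right beside it I place a barrier that comes to 6.8 kcal/mol in electronic energy above the complex of the two partners at ωB97M-V/def2-TZVP//B3LYP-D3(BJ)/def2-SVP in the gas phase. How far have the bond changes come at that point? Judged by how far the bond changes have come at the transition state, 35% on average (under 40% early, over 60% late), the transition state is early; the per cent of the stretch says where it lies on the way, which is another measure. The path runs in two stages through a single transition state, with no minimum between them.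

Then I look at H1 and its two bonds, Si1-H1 and C7-H1, and I keep C7-Si1 in view. 74% into the stretch of the path in which the bonds change, the electronic energy at B3LYP-D3(BJ)/def2-SVP in the gas phase stands at 4.8 kcal/mol above the complex of the two partners; C7-Si1 is 2.19 Å long (bond order 0.43), C7-H1 is 1.54 Å long (0.48), Si1-H1 is 1.62 Å long (0.45). The point at 74% of that stretch is not the path's end: its energy stands 75.9 kcal/mol above the minimum at the product end of the path. For the whole step, the calculation has a reaction energy that comes to -71.1 kcal/mol in electronic energy between the minima at the two ends of the path at B3LYP-D3(BJ)/def2-SVP in the gas phase.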